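Start with the drawing, and with what sits on and next to the reacting atoms: `C/[CH:2]=[CH:9]/[C:4](N)(O)[NH2:3]>>C[C@H:2]1[C@H:9]([NH2:3])[C@:4]1(N)O`. What do you find on C4? Three groups share that one carbon: the amino group of N3, another amino group and a hydroxyl group. Its neighbour C9 carries one hydrogen and belongs to the double bond, and C2 at the other end of that double bond carries one hydrogen and a methyl group.

A carbon-carbon bond forms, a carbon-nitrogen bond forms, a carbon-nitrogen bond breaks and a carbon-carbon double bond becomes a single bond: this pattern the step shares with the other members of its class, steps that start from one molecule, all from two public data sets, all recomputed at one level.

In the steps of one class the same bonds change and the same ones share an atom; the members have at most 10 non-hydrogen atoms.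

What, then, is your reactant? It is an open chain of four carbons: the methyl carbon, C2, C9 and the fully substituted C4. Which bonds change, and between which atoms? Look at N3: the C4-N3 bond breaks, and the N3-C9 bond forms, which gives the amino group a new carbon. Now look at C4 and C2, which the chain holds apart in the reactant: the C4-C2 bond forms, and C9-C2 drops to a single bond. At the saddle point, C4, N3, C9 and C2 are the reacting atoms, and they form a ring of four atoms. And what is new in the product? It has a three-membered carbon ring made of C2, C9 and C4, with the amino group of N3 now on C9.

The two barriers are taken from the minimum at the reactant end of the path; one level serves throughout, B3LYP-D3(BJ)/def2-SVP in the gas phase, for geometries and harmonic frequencies too; in this class one molecule passes through the saddle point.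

Zero-point energy is what a molecule's vibrations keep at absolute zero; a barrier takes in its change from starting point to saddle point.

For this step the calculation gives 77.2 kcal/mol in electronic energy and 73.6 kcal/mol with zero-point energy: its correction is -3.6 kcal/mol.

180 steps of the class are counted: their median correction is -2.0 kcal/mol, and four of five run from -3.8 kcal/mol to -1.2 kcal/mol; this step's correction lies inside that range.

For a further step of the class: its electronic barrier less 2.0 kcal/mol, margin 1.8 kcal/mol: enough in at least four of five counted steps.

77.2 kcal/mol less 2.0 kcal/mol leaves 75.2 kcal/mol; computed: 73.6 kcal/mol; the gap, 1.6 kcal/mol, lies inside the margin.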